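`[BH3-:6][NH3+:1].CC[N:3]=[C:5](C)C`

H1-N3 and H6-C5 have to be made, and H1-N1 and B6-H6 have to be broken, in `[BH3-:6][NH3+:1].CC[N:3]=[C:5](C)C>>[BH2:6][NH2:1].CC[NH:3][CH:5](C)C`.

As drawn, from left to right, this step is a transfer of two hydrogens from an amine borane to an imine.

What gives up the two hydrogens? The molecule `[BH3-:6][NH3+:1]` has three hydrogens on boron B6 and three on nitrogen N1, with a formal negative charge on B6 and a formal positive charge on N1. H1 passes from N1 to N3, and H6 passes from B6 to C5.

What takes them up? The imine `CC[N:3]=[C:5](C)C` carries an ethyl group on N3 and two methyl groups on C5, and these two atoms share its double bond. On the product side, C5-N3 drops to a single bond.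

What stands on the product side? The boron compound is `[BH2:6][NH2:1]`, with two hydrogens on B6, two on N1 and no formal charge on either atom. The other product, `CC[NH:3][CH:5](C)C`, is an amine with one hydrogen on N3 and one on C5.

Reaction energies are differences between the separate, relaxed molecules of the two sides; the comparison is of electronic energies in the gas phase; the two levels differ in how the energy is computed, not in the structures: the geometries are those of B3LYP-D3(BJ)/def2-SVP.

For this step the calculation gives a reaction energy of -27.9 kcal/mol at M06-2X/def2-TZVP and of -26.8 kcal/mol at ωB97M-V/def2-TZVP; that is a shift of +1.1 kcal/mol.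

In this class, with 127 steps counted, the shift has its median at +1.2 kcal/mol; +0.8 kcal/mol to +1.6 kcal/mol holds eight of ten; this step is among those counted and lies inside that span.

On a further step of the class, the class's rule gives that step's reaction energy at ωB97M-V/def2-TZVP as the one at M06-2X/def2-TZVP plus 1.2 kcal/mol, allowing 0.4 kcal/mol, as far as that span reaches from the median; that margin is on the change of level alone.

On this step: -27.9 kcal/mol plus 1.2 kcal/mol gives -26.7 kcal/mol; the value computed at ωB97M-V/def2-TZVP is -26.8 kcal/mol; the two values lie 0.1 kcal/mol apart, inside the margin.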